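The groups at the reacting atoms can be read off the reaction as drawn: `C[C@@H:3](c1ccoc1)[OH:6].C/[CH:4]=[N:5]/C>>C[C:3](c1ccoc1)=[O:6].C[CH2:4][NH:5]C`. As drawn, from left to right, this step is an uncatalysed transfer of two hydrogens from an alcohol to an imine. The alcohol `C[C@@H:3](c1ccoc1)[OH:6]` is a secondary alcohol: its carbon C3 carries a methyl group, a furan ring, the hydroxyl oxygen O6 and the hydrogen H3, and O6 in turn carries H6. The furan is a five-membered ring of four carbons and one oxygen, joined to C3 through a ring carbon that has one further ring carbon between it and the ring oxygen. None of the ring's atoms carries a label, and none of its bonds stands among those that change. C3 bears four different substituents, and the drawing fixes one configuration at that centre. The imine `C/[CH:4]=[N:5]/C` has a double bond between C4 and N5. C4 carries a methyl group and one hydrogen; N5 carries a methyl group and no hydrogen. Both hydrogens that change partners start on the alcohol, one on carbon and one on oxygen, and the two atoms that receive them are the two ends of the imine double bond. H3-C3 breaks and H3-C4 forms; O6-H6 breaks and H6-N5 forms. In the same step C3-O6 rises to a double bond and C4-N5 drops to a single bond. The products are the ketone `C[C:3](=[O:6])c1ccoc1`, whose carbonyl group at C3 is new and whose C3 is no longer a stereocentre, and the secondary amine `C[CH2:4][NH:5]C`, in which C4 now bears two hydrogens and N5 one. On geometries from B3LYP-D3(BJ)/def2-SVP throughout: electronic energies in the gas phase, with barriers from the separated molecules. From B3LYP/def2-SVP to B3LYP-D3(BJ)/def2-SVP this step's barrier goes from 24.1 kcal/mol to 16.4 kcal/mol: by -7.7 kcal/mol. Eight of ten of the 62 steps of its class computed alike show a move between -8.2 kcal/mol and -5.8 kcal/mol, with a median of -6.7 kcal/mol: this step lies inside that span. In eight of ten or more of these steps the class's median, added to the barrier at B3LYP/def2-SVP, gave the barrier at B3LYP-D3(BJ)/def2-SVP to within 1.5 kcal/mol: on a next step of the class computed alike allow for that much. For this step the sum is 17.4 kcal/mol and the barrier at B3LYP-D3(BJ)/def2-SVP 16.4 kcal/mol: 1.0 kcal/mol apart, within the allowance; with nothing added the two barriers lie 7.7 kcal/mol apart; this step is itself among the 62 steps counted. B3LYP-D3(BJ)/def2-SVP puts this step's barrier too low: on the same geometries ωB97M-V/def2-TZVP gives 26.9 kcal/mol.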